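`[N-:9]=[N+:3]=[O:7].COC(=O)[C:1](CO)=[CH2:8]`

Both substituents of the alkene sit on one carbon: C1 carries a methyl ester group and a hydroxymethyl group, while C8 is a plain methylene end with two hydrogens. The whole step as drawn is `[N-:9]=[N+:3]=[O:7].COC(=O)[C:1](CO)=[CH2:8]>>COC(=O)[C@@:1]1(CO)[O:7][N:3]=[N:9][CH2:8]1`. As drawn, from left to right, this step is a 1,3-dipolar cycloaddition of nitrous oxide to an alkene. The left side holds two molecules. One is nitrous oxide, `[N-:9]=[N+:3]=[O:7]`, a three-atom chain running N9, N3, O7, drawn with a negative charge on the end nitrogen N9 and a positive charge on the central nitrogen N3. The other is the alkene `[CH2:8]=[C:1](CO)C(=O)OC`, a small ester that also has a free hydroxyl group on its side chain. The right side holds one molecule, `COC(=O)[C@:1]1(CO)[CH2:8][N:9]=[N:3][O:7]1`, a five-membered ring of C1, O7, N3, N9 and C8 with no formal charges anywhere. O7-C1 forms between the oxygen end of the chain and the alkene carbon bearing the two groups, and N9-C8 forms between the nitrogen end and the methylene carbon. No atom leaves either molecule. C1-C8 drops to a single bond, and O7-N3 drops to a single bond. C1 is a stereocentre on the right, with four different groups on it, and the product is drawn as one of its two mirror images. The level is B3LYP-D3(BJ)/def2-SVP in the gas phase, for geometries and harmonic frequencies too; for both reaction energies the reactant side's energy is taken off the product side's: a difference between the separate, relaxed molecules of the two sides; throughout this class two molecules become one. This step's reaction energy: -7.2 kcal/mol in electronic energy, -4.6 kcal/mol with zero-point energy; the correction is +2.6 kcal/mol. Zero-point energy is what vibrations hold even at absolute zero; one molecule made from two has more vibrations than the two had together. Whatever the class, over 22,029 computed steps in which two molecules become one, the largest with 28 non-hydrogen atoms, the median of the corrections is +4.5 kcal/mol and four in five fall between +3.4 kcal/mol and +5.6 kcal/mol; so a step of no known class is estimated by its electronic reaction energy plus 4.5 kcal/mol, with 1.1 kcal/mol as the margin. That margin comes from the classes counted, most of them cycloadditions, and holds less often outside them. Within the class, over 152 counted steps, the correction has its median at +3.0 kcal/mol; +2.5 kcal/mol to +3.4 kcal/mol holds four of five; this step's own correction lies inside that range. On a further step of the class the estimate of the reaction energy with zero-point energy is its electronic reaction energy plus 3.0 kcal/mol, give or take 0.5 kcal/mol, as far as that range reaches from the median; the margins told here describe the correction's spread, not the reaction energy's accuracy. On this step the coarser rule gives -2.7 kcal/mol against -4.6 kcal/mol computed: 1.9 kcal/mol apart, outside the coarser rule's margin of 1.1 kcal/mol. With the class known, -7.2 kcal/mol plus 3.0 kcal/mol comes to -4.2 kcal/mol, which leaves 0.4 kcal/mol to the computed -4.6 kcal/mol, inside the class's margin of 0.5 kcal/mol; the nearer estimate is the class's.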